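Let us start with what stands on the board. The reactant is `C1CCC(/[CH:9]=[CH:6]\[CH2:7][O:8][CH:1]=[CH2:5])C1`. O8 is an ether oxygen between two carbon chains. On one side it carries a vinyl group, C1 joined by a double bond to the terminal methylene C5. On the other side it carries the methylene C7, which leads on to the double bond between C6 and C9. C9 bears a cyclopentyl ring, and the alkene is drawn cis. The product is `C1CCC([C@H:9]([CH2:5][CH:1]=[O:8])[CH:6]=[CH2:7])C1`, an aldehyde with a terminal vinyl group and a stereocentre at C9.

Reading one drawing against the other, we get the list of changes. C5-C9 forms. O8-C7 breaks. C1-O8 rises to a double bond, and C7-C6 rises to a double bond. C5-C1 drops to a single bond, and so does C6-C9. The reacting atoms C5, C1, O8, C7, C6 and C9 form a ring of six atoms at the transition state, and its shape is a chair.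

What would one say from the structures alone? The forecaster reasoned that the carbon-oxygen bond should loosen ahead of the making of the carbon-carbon bond, because the developing carbonyl group was thought to stabilise the electron shift toward oxygen. It expected a single transition state with no intermediate. The forecaster argued that trading a carbon-carbon double bond and an ether link for a carbonyl group should release much energy, so the transition state should come before the midpoint. For the barrier, the forecaster thought that the alkyl group on C9 would act as a donor and would bring the value down a little from that of the parent ether.

Now we walk the path. Two conventions before any number: by bond order is meant the Wiberg bond order in the IAO basis, and the level is B3LYP-D3(BJ)/def2-SVP in the gas phase and the energies are given in electronic energy, unless something else is named; a barrier is counted from the minimum at the reactant end of the path.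

We begin near the reactant end and look at the gap between the two carbon termini and at the ether bond: 3% into the stretch of the path in which the bonds change, the electronic energy at B3LYP-D3(BJ)/def2-SVP in the gas phase stands at 13.3 kcal/mol above the minimum at the reactant end of the path; C5-C9 is 2.71 Å long (bond order 0.04), O8-C7 is 1.49 Å long (0.87).

The next thing to ask is where the top of the hill stands. In the calculation, the transition state lies at 40% of the stretch of the path in which the bonds change. For its height we get a barrier of 26.1 kcal/mol in electronic energy above the minimum at the reactant end of the path at B3LYP-D3(BJ)/def2-SVP in the gas phase. On the same geometries, the second treatment yields a barrier of 31.4 kcal/mol in electronic energy above the minimum at the reactant end of the path at ωB97M-V/def2-TZVP//B3LYP-D3(BJ)/def2-SVP in the gas phase. On the height, the blind forecast of 27.0 kcal/mol for the barrier in electronic energy above the minimum at the reactant end of the path at B3LYP-D3(BJ)/def2-SVP in the gas phase came out 0.9 kcal/mol too high, which counts as a hit.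

And the place of that saddle point along the bond changes? The blind forecast that the transition state would be early does not hold: judged by how far the bond changes have come, the transition state is central.

Which of the two sigma bonds is the one to watch at the top? There, at the transition state, O8-C7 is further along than C5-C9. We can pin each bond down by its own midpoint: O8-C7 is half changed at 36% of the stretch of the path in which the bonds change, while C5-C9 is half changed at 56% of that stretch. As to the sequence, the blind forecast that O8-C7 would change before C5-C9 along the path holds: along the path C5-C9 lags behind O8-C7.

Then we go to the product end and look at the same two distances again: 95% into the stretch of the path in which the bonds change, the electronic energy at B3LYP-D3(BJ)/def2-SVP in the gas phase stands at 0.6 kcal/mol below the minimum at the reactant end of the path; C5-C9 is 1.72 Å long (bond order 0.87), O8-C7 is 2.43 Å long (0.04).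

What remains is the overall form of the path. The blind forecast that the path would run in one stage holds: along the path the bonds change in one stage.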